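Look at the two molecules before anything else. The aldehyde `C[CH:6]=O` has a methyl group, a carbonyl oxygen and the hydrogen H6 on its carbon C6. The other partner, `C/[C:2](O)=[C:8](/N)O`, is an alkene with C2 and C8 as its two ends. C2 bears a methyl group and a hydroxyl group. C8 bears an amino group and a hydroxyl group. The product is `C[C:6](=O)[C:2](C)(O)[CH:8](N)O`.

Which bonds must change? C2-C6 forms, C8-H6 forms, and C6-H6 breaks. C8-C2 drops to a single bond. The reacting atoms C2, C6, H6 and C8 make a ring of four atoms at the transition state.

What would you expect from the drawing alone? A forecaster who saw only the structures reasoned that moving a hydrogen across a ring of four atoms should be costly. It reasoned that positive charge at C8 would be steadied by the amino and hydroxyl groups there, and that the carbonyl oxygen would take up the negative charge. The forecaster concluded that this push and pull should bring the barrier down somewhat. The forecaster expected the carbon-carbon bond to be made in a first stage and the hydrogen to move as a hydride in a second stage, with a single transition state on the way. The forecaster pictured that transition state in the region of the hydrogen transfer, so it expected it to be late. Within the transfer, the loss of the old bond to H6 and the making of the new one were expected to go together.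

Now follow the path from the reactant end. Two conventions come in here: the level is B3LYP-D3(BJ)/def2-SVP in the gas phase and the energies are given in electronic energy, unless something else is named; a barrier is counted from the complex of the two partners. Also, bond orders are Wiberg bond orders in the IAO basis.

Where do the atoms stand near the start of the stretch? Keep your eye on the distance between the two carbons and on the hydrogen that still sits on the aldehyde carbon: 25% into the stretch of the path in which the bonds change, the electronic energy at B3LYP-D3(BJ)/def2-SVP in the gas phase stands at 15.2 kcal/mol above the complex of the two partners; C8-H6 is 2.31 Å long (bond order 0.00), C2-C6 is 2.04 Å long (0.38), C6-H6 is 1.12 Å long (0.89).

What about the sequence? In the calculation, along the path C2-C6 changes before C6-H6, and along the path C2-C6 changes before C8-H6. For the two bonds to the hydrogen, the blind forecast that the two bonds would change together along the path holds: along the path C6-H6 and C8-H6 change together.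

How many stages does that make? The forecast that the path would run in two stages does not hold: the path has a single stage.

Where is the top of the path? The calculation finds that the transition state lies at 75% of the stretch of the path in which the bonds change. On its character, the blind forecast that the transition state would be late does not hold: judged by how far the bond changes have come, the transition state is central.

How high is that top? The path itself has a barrier in electronic energy above the complex of the two partners at B3LYP-D3(BJ)/def2-SVP in the gas phase that comes to 33.4 kcal/mol. A single-point energy on the same geometries yields a barrier in electronic energy above the complex of the two partners at ωB97M-V/def2-TZVP//B3LYP-D3(BJ)/def2-SVP in the gas phase that comes to 34.8 kcal/mol. Concerning the height, the blind forecast of 38.0 kcal/mol for the barrier in electronic energy above the complex of the two partners at B3LYP-D3(BJ)/def2-SVP in the gas phase lies 4.6 kcal/mol over the calculated value.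

Go on to the product end of the stretch and ask where H6 now sits and what the carbon-carbon distance has become: 99% into the stretch of the path in which the bonds change, the electronic energy at B3LYP-D3(BJ)/def2-SVP in the gas phase stands at 5.4 kcal/mol above the complex of the two partners; C8-H6 is 1.13 Å long (bond order 0.86), C2-C6 is 1.56 Å long (0.90), C6-H6 is 1.88 Å long (0.05).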